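Two amino groups and an amidine carbon sit around the reacting atoms of `[H]/N=[C:7](/N)[CH2:1]/[C:5](N)=[CH:9]\N>>[H]/N=[C:7](/N)[C@@H:9](N)[C:5](N)=[CH2:1]`. C7 is that amidine carbon, with two nitrogens on it, and it is joined to the methylene C1. C5 carries one amino group and C9 the other, and C5 and C9 share the double bond. C1 sits next to C5. Reading the two sides against each other, C1-C7 breaks and C7-C9 forms, so C7 moves from C1 to C9. C1-C5 rises to a double bond and C5-C9 drops to a single bond. At the transition state the reacting atoms form a ring of four atoms.

The forecaster reasoned that C7 would walk from C1 to C9 with no intermediate, and it expected a single transition state to connect the two sides. The forecaster reasoned that the amino group on C5 could ease positive character at C5, and it thought the nitrogens on C7 would spread any charge there. It expected these groups to make the shift cheaper than a bare hydrocarbon shift. It reasoned that C7 would still have to bridge across C5 to reach C9, and it expected the step to stay costly for that. The forecaster expected the plain single bond C1-C7 to stretch ahead of any useful contact at C7-C9. The forecaster judged the two sides roughly even in energy, and it expected a central transition state.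

For the numbers ahead, unless something else is named, an energy here is an electronic energy at B3LYP-D3(BJ)/def2-SVP in the gas phase, and a barrier is counted from the minimum at the reactant end of the path. Throughout, bond orders are Wiberg bond orders in the IAO basis. How many stages does the path run through? The blind forecast that the path would run in one stage holds: the path has a single stage.

The two bonds to follow along it are C7-C9 and C1-C7. For these two, 24% into the stretch of the path in which the bonds change, the electronic energy at B3LYP-D3(BJ)/def2-SVP in the gas phase stands at 54.7 kcal/mol above the minimum at the reactant end of the path; C7-C9 is 2.24 Å long (bond order 0.17), C1-C7 is 1.75 Å long (0.84). Where does the transition state lie? The transition state lies at 53% of the stretch of the path in which the bonds change. The blind forecast that the transition state would be central holds: judged by how far the bond changes have come at the transition state, 50% on average (under 40% early, over 60% late), the transition state is central; the per cent of the stretch says where it lies on the way, which is another measure.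

The height of that saddle point has two readings in the calculation. One is a barrier in electronic energy above the minimum at the reactant end of the path at ωB97M-V/def2-TZVP//B3LYP-D3(BJ)/def2-SVP in the gas phase that comes to 81.6 kcal/mol. The other is a barrier in electronic energy above the minimum at the reactant end of the path at B3LYP-D3(BJ)/def2-SVP in the gas phase that comes to 78.4 kcal/mol. On the height, the blind forecast of 35.0 kcal/mol for the barrier in electronic energy above the minimum at the reactant end of the path at B3LYP-D3(BJ)/def2-SVP in the gas phase came out 43.4 kcal/mol too low.

Do C1-C7 and C7-C9 change together or one after the other? C1-C7 is half changed at 51% of the stretch of the path in which the bonds change, and C7-C9 is half changed at 55% of that stretch. The blind forecast that C1-C7 would change before C7-C9 along the path stays open: the calculation does not settle it.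

Back on C7-C9 and C1-C7, 74% into the stretch of the path in which the bonds change, the electronic energy at B3LYP-D3(BJ)/def2-SVP in the gas phase stands at 61.6 kcal/mol above the minimum at the reactant end of the path; C7-C9 is 1.80 Å long (bond order 0.74), C1-C7 is 2.24 Å long (0.15). At 74% of that stretch the path is not yet at its end: the energy there lies 63.1 kcal/mol above the minimum at the product end of the path. The step comes with a -1.5 kcal/mol reaction energy in electronic energy between the minima at the two ends of the path at B3LYP-D3(BJ)/def2-SVP in the gas phase.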